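In `C[C:7](=O)[NH:3][CH:2]=[C:8](C)C>>[H]/[N:3]=[CH:2]/[C:8](C)(C)[C:7](C)=O`, what happens to the bonds, and how is the barrier of this step to be read?

C7-C8 has to be made and N3-C7 has to be broken. What changes in this step is this: a carbon-carbon bond forms, a carbon-nitrogen bond breaks, a carbon-nitrogen single bond becomes a double bond and a carbon-carbon double bond becomes a single bond; the class of this step holds steps that start from one molecule, taken from two public data sets and computed anew, that share one pattern of such changes with it. Membership goes by the changing bonds and by which of them share an atom, not by what else the molecule bears; the largest member has 10 non-hydrogen atoms.

Start with the reactant, an open-chain amide. C7 is its carbonyl carbon: it carries the oxygen by a double bond, a methyl group and N3. N3 bears one hydrogen and is also joined to C2. C2 bears one hydrogen and is doubly bonded to C8, and C8 carries two methyl groups. In the same step that exchanges the partner of C7, N3-C2 rises to a double bond and C8-C2 drops to a single bond. At the saddle point the reacting atoms C7, N3, C2 and C8 form a ring of four atoms. The product is an imine that carries a ketone group. Its nitrogen N3 bears one hydrogen and its double bond to C2, and C2 keeps one hydrogen. C8 now has four carbon neighbours: two methyl groups, C2 and C7. C7 is the carbonyl carbon of the ketone, bonded to C8 and to its methyl group.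

The two barriers are taken from the minimum at the reactant end of the path; one level serves throughout, B3LYP-D3(BJ)/def2-SVP, for geometries and harmonic frequencies too; free energies are for an ideal gas at 1 atm, 298.15 K; in this class one molecule passes through the saddle point. To reach a free energy of activation the electronic barrier is corrected for zero-point energy, for thermal enthalpy and, through minus the temperature times its change, for entropy. A correction of -0.5 kcal/mol leads from this step's barrier of 61.7 kcal/mol in electronic energy to 61.2 kcal/mol in free energy. The class is counted over 194 steps: their median correction is -1.7 kcal/mol, and four in five of them fall between -3.4 kcal/mol and -0.6 kcal/mol; the step told here lies over that range. With only the electronic barrier of a further step in hand: take off 1.7 kcal/mol, keep 1.7 kcal/mol as margin; at least four of five counted steps lay inside. Applied here the rule yields 60.0 kcal/mol, the calculation 61.2 kcal/mol; that leaves 1.2 kcal/mol, which is inside the margin; the margin is the greater distance from the median to an end of the range, so a step past the end nearer the median may still fall inside it.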